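`CC[O:7][C@:8]1(CO[Si](C)(C)C)[N:1]=[N:3]1`

Look at the carbon that carries everything. C8 bears an ethoxy group through O7 and a methylene group that leads on to a trimethylsilyl ether, and it also holds both nitrogens, N1 and N3. The molecule has a ring of three atoms, closed by a double bond between the two nitrogens.

As drawn, the change runs `CC[O:7][C@:8]1(CO[Si](C)(C)C)[N:1]=[N:3]1>>CC[O:7][C:8]CO[Si](C)(C)C.[N:1]#[N:3]`. The step drawn here, read from left to right, is a loss of dinitrogen from a diazirine to a carbene. C8-N1 and C8-N3 both break, and N1-N3 is drawn double on the left and triple on the right. C8 is left with its ethoxy oxygen and its methylene carbon as its only neighbours.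

How high is the pass on the way to that carbene? When a computational colleague quotes me one barrier, which kind of energy is it, and where does the count begin? I want to know what I am reading before I use the figure.

What follows is electronic energy at ωB97M-V/def2-TZVP on geometries from B3LYP-D3(BJ)/def2-SVP in the gas phase wherever nothing else is named, with each barrier counted from the reactant at its lowest located minimum. On that footing the saddle point stands at a barrier of 26.9 kcal/mol at ωB97M-V/def2-TZVP//B3LYP-D3(BJ)/def2-SVP in the gas phase, in electronic energy, above the reactant at its lowest located minimum. That is the bare figure, and the next ones put the vibrations and heat of the molecule back in, one kind of energy at a time.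

Zero-point energy comes in next, and the pass is now a barrier of 24.9 kcal/mol at ωB97M-V/def2-TZVP//B3LYP-D3(BJ)/def2-SVP in the gas phase, in electronic energy with zero-point energy, above the reactant at its lowest located minimum. Going from electronic energy to electronic energy with zero-point energy at B3LYP-D3(BJ)/def2-SVP in the gas phase lowers the barrier, counted from the reactant at its lowest located minimum, by 2.0 kcal/mol.

The enthalpy of activation is the difference in heat content between the saddle point and the reactant. In those terms the calculation has a barrier of 25.0 kcal/mol at ωB97M-V/def2-TZVP//B3LYP-D3(BJ)/def2-SVP in the gas phase, in enthalpy, above the reactant at its lowest located minimum. Going from electronic energy to enthalpy at B3LYP-D3(BJ)/def2-SVP in the gas phase lowers the barrier, counted from the reactant at its lowest located minimum, by 1.9 kcal/mol.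

Free energy comes after that, with every mode treated as harmonic, and the pass stands at a barrier of 25.4 kcal/mol at ωB97M-V/def2-TZVP//B3LYP-D3(BJ)/def2-SVP in the gas phase, in free energy (harmonic, 1 atm), above the reactant at its lowest located minimum. Going from electronic energy to free energy (harmonic, 1 atm) at B3LYP-D3(BJ)/def2-SVP in the gas phase lowers the barrier, counted from the reactant at its lowest located minimum, by 1.5 kcal/mol.

The low modes get their own treatment next. Handled after Grimme, they give a barrier of 24.9 kcal/mol at ωB97M-V/def2-TZVP//B3LYP-D3(BJ)/def2-SVP in the gas phase, in free energy (low modes after Grimme, 1 atm), above the reactant at its lowest located minimum. Going from electronic energy to free energy (low modes after Grimme, 1 atm) at B3LYP-D3(BJ)/def2-SVP in the gas phase lowers the barrier, counted from the reactant at its lowest located minimum, by 2.0 kcal/mol.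

Last comes the standard state. With that switched, the harmonic treatment carries a barrier of 25.4 kcal/mol at ωB97M-V/def2-TZVP//B3LYP-D3(BJ)/def2-SVP in the gas phase, in free energy (harmonic, 1 M), above the reactant at its lowest located minimum. With the same switch, the Grimme treatment carries a barrier of 24.9 kcal/mol at ωB97M-V/def2-TZVP//B3LYP-D3(BJ)/def2-SVP in the gas phase, in free energy (low modes after Grimme, 1 M), above the reactant at its lowest located minimum.

Now the starting point. One molecule goes in, so there are no two partners and no complex of them to count from. Every figure so far starts from the reactant at its lowest located minimum. The path has a reactant end of its own, and taking that end as zero leaves a barrier of 26.9 kcal/mol at ωB97M-V/def2-TZVP//B3LYP-D3(BJ)/def2-SVP in the gas phase, in electronic energy, above the minimum at the reactant end of the path.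

Where does the step lead? Beyond the pass stand the carbene and dinitrogen. The step shows a -2.8 kcal/mol reaction energy at ωB97M-V/def2-TZVP//B3LYP-D3(BJ)/def2-SVP in the gas phase, in electronic energy, between the minima at the two ends of the path. The geometry method gives a 1.5 kcal/mol reaction energy at B3LYP-D3(BJ)/def2-SVP in the gas phase, in electronic energy, between the minima at the two ends of the path.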